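A: Two bonds are at stake in `C[N+:4]([B-:5](Cl)(Cl)[CH2:3][CH:8]=[CH2:9])=[CH2:1]>>C[N:4]([B:5](Cl)Cl)[CH2:1][CH2:9][CH:8]=[CH2:3]`: C9-C1 forms and C3-B5 breaks.

B: What else changes between the two drawings?

A: C8-C3 rises to a double bond, while C9-C8 drops to a single bond and N4-C1 drops to a single bond. On the left N4 carries a formal positive charge and B5 a formal negative one; on the right neither atom carries a formal charge.

B: How do you class the step?

A: As drawn, from left to right, this step is a transfer of the allyl group from boron to the imine carbon within the adduct of an allylborane with an imine, over a ring of six, giving an aminoborane.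

B: And the atoms involved at the saddle point?

A: C1, N4, B5, C3, C8 and C9 form a ring of six there, in a chair.

B: Where was that geometry found?

A: The saddle point and the minima on both sides were optimised at B3LYP-D3(BJ)/def2-SVP. Every other level in this discussion is a single point on those geometries.

B: Then some things stay open. How high is the barrier at each level, and how far does each number differ from the one at the geometry's own level? What does the reaction energy come to at each?

A: Barriers come before anything else. The setting, unless another is named: electronic energy, B3LYP-D3(BJ)/def2-SVP, the gas phase, with a barrier measured from the reactant at its lowest located minimum. The calculation places the step at a barrier of 6.4 kcal/mol at B3LYP-D3(BJ)/def2-SVP in the gas phase, in electronic energy, above the reactant at its lowest located minimum.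

B: And the next level?

A: Next stands a barrier of 6.6 kcal/mol at B3LYP/6-31G(d)//B3LYP-D3(BJ)/def2-SVP in the gas phase, in electronic energy, above the reactant at its lowest located minimum. Then comes a barrier of 6.6 kcal/mol at M06-2X/6-31G(d)//B3LYP-D3(BJ)/def2-SVP in the gas phase, in electronic energy, above the reactant at its lowest located minimum. The list continues with a barrier of 4.1 kcal/mol at PBE0-D3(BJ)/def2-SVP//B3LYP-D3(BJ)/def2-SVP in the gas phase, in electronic energy, above the reactant at its lowest located minimum.

B: The last two levels carry one functional name and differ in basis set. What do they give?

A: The calculation has a barrier of 8.6 kcal/mol at ωB97X-D/6-311+G(d,p)//B3LYP-D3(BJ)/def2-SVP in the gas phase, in electronic energy, above the reactant at its lowest located minimum. The last entry is a barrier of 8.8 kcal/mol at ωB97X-D/def2-TZVP//B3LYP-D3(BJ)/def2-SVP in the gas phase, in electronic energy, above the reactant at its lowest located minimum.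

B: Now the reaction energies, in the same order.

A: Read from left to right, the step comes out with a -20.9 kcal/mol reaction energy at B3LYP-D3(BJ)/def2-SVP in the gas phase, in electronic energy, between the reactant and the product, each at its lowest located minimum. Next stands a -22.2 kcal/mol reaction energy at B3LYP/6-31G(d)//B3LYP-D3(BJ)/def2-SVP in the gas phase, in electronic energy, between the reactant and the product, each at its lowest located minimum. Then comes a -20.2 kcal/mol reaction energy at M06-2X/6-31G(d)//B3LYP-D3(BJ)/def2-SVP in the gas phase, in electronic energy, between the reactant and the product, each at its lowest located minimum. The list continues with a -21.9 kcal/mol reaction energy at PBE0-D3(BJ)/def2-SVP//B3LYP-D3(BJ)/def2-SVP in the gas phase, in electronic energy, between the reactant and the product, each at its lowest located minimum. The calculation then has a -21.0 kcal/mol reaction energy at ωB97X-D/6-311+G(d,p)//B3LYP-D3(BJ)/def2-SVP in the gas phase, in electronic energy, between the reactant and the product, each at its lowest located minimum. The last entry is a -22.2 kcal/mol reaction energy at ωB97X-D/def2-TZVP//B3LYP-D3(BJ)/def2-SVP in the gas phase, in electronic energy, between the reactant and the product, each at its lowest located minimum.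

B: Back to the barrier: what are the shifts against the geometry's own level, in that order again?

A: Going from B3LYP-D3(BJ)/def2-SVP to B3LYP/6-31G(d)//B3LYP-D3(BJ)/def2-SVP, in electronic energy in the gas phase, moves the barrier, counted from the reactant at its lowest located minimum, by 0.2 kcal/mol: the two values count as about the same. Then, going from B3LYP-D3(BJ)/def2-SVP to M06-2X/6-31G(d)//B3LYP-D3(BJ)/def2-SVP, in electronic energy in the gas phase, moves the barrier, counted from the reactant at its lowest located minimum, by 0.2 kcal/mol: the two values count as about the same.

B: And the remaining three?

A: Going from B3LYP-D3(BJ)/def2-SVP to PBE0-D3(BJ)/def2-SVP//B3LYP-D3(BJ)/def2-SVP, in electronic energy in the gas phase, lowers the barrier, counted from the reactant at its lowest located minimum, by 2.3 kcal/mol. Next, going from B3LYP-D3(BJ)/def2-SVP to ωB97X-D/6-311+G(d,p)//B3LYP-D3(BJ)/def2-SVP, in electronic energy in the gas phase, raises the barrier, counted from the reactant at its lowest located minimum, by 2.2 kcal/mol. Finally, going from B3LYP-D3(BJ)/def2-SVP to ωB97X-D/def2-TZVP//B3LYP-D3(BJ)/def2-SVP, in electronic energy in the gas phase, raises the barrier, counted from the reactant at its lowest located minimum, by 2.4 kcal/mol.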